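Which bonds change in the step `F/[CH:3]=[CH:1]/[CH:8]=[CH2:4].O=C1C=C(Cl)C(=O)[CH:9]=[CH:5]1>>O=C1C=C(Cl)C(=O)[C@@H:9]2[CH2:4][CH:8]=[CH:1][C@H:3](F)[C@H:5]12`, how high is its barrier, and what is to be allowed for on a next step of its class?

Fluorine sits on C3, one terminus of the four-carbon chain of the diene `[CH2:4]=[CH:8]/[CH:1]=[CH:3]/F`; the other terminus, C4, is a methylene end. Between them stand C1 and C8, each bearing one hydrogen, with double bonds drawn as C1-C3 and C4-C8 and a single bond drawn as C8-C1. The second molecule, `O=C1[CH:5]=[CH:9]C(=O)C(Cl)=C1`, is a six-membered ring with two carbonyl groups opposite each other. Its reacting double bond is C9-C5, and each of these two carbons bears one hydrogen and is bonded to a carbonyl carbon. Chlorine stands on the other ring double bond, on the carbon next to the carbonyl carbon bonded to C9.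

As drawn, from left to right, this step is a Diels-Alder reaction.

Two bonds form: C4-C9 and C3-C5. C4-C8 drops to a single bond, C1-C3 drops to a single bond, and C9-C5 drops to a single bond, while C8-C1 rises to a double bond. At the transition state the reacting atoms form a ring of six atoms, and its shape is endo.

The product `O=C1C=C(Cl)C(=O)[C@@H:9]2[CH2:4][CH:8]=[CH:1][C@H:3](F)[C@H:5]12` holds a new six-membered carbon ring that shares C9-C5 with the old ring. C3 now bears fluorine and one hydrogen, C4 two hydrogens, and C5 and C9 one hydrogen each; C3, C5 and C9 are drawn as stereocentres.

Counted from the separated molecules: electronic energies, gas phase, geometries from B3LYP-D3(BJ)/def2-SVP throughout. This step's barrier is 12.8 kcal/mol at M06-2X/def2-TZVP and 13.5 kcal/mol at ωB97M-V/def2-TZVP: it moves by +0.7 kcal/mol. That move has a median of +0.7 kcal/mol in its class (3,831 steps computed alike) and runs from -0.2 kcal/mol to +1.2 kcal/mol in eight of ten: this step lies inside that span. For a next step of this class computed alike: add the class's median to the barrier at M06-2X/def2-TZVP and allow for 0.9 kcal/mol: so near the sum came to the barrier at ωB97M-V/def2-TZVP in eight of ten or more of these steps. For this step the sum is 13.5 kcal/mol and the barrier at ωB97M-V/def2-TZVP 13.5 kcal/mol: 0.0 kcal/mol apart, within the allowance.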